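The phenoxy member: `O=[C:1]1[CH:5]=[C:7](c2ccccc2)[C@@H:6]1Oc1ccccc1>>O=[C:1]=[CH:5]/[C:7](c1ccccc1)=[CH:6]/Oc1ccccc1`

The trifluoromethyl member: `O=[C:1]1[CH:5]=[C:7](c2ccccc2)[C@H:6]1C(F)(F)F>>O=[C:1]=[CH:5]/[C:7](c1ccccc1)=[CH:6]/C(F)(F)F`

The two reactions shown share their class: either one, taken from left to right as drawn, is an electrocyclic ring opening of a cyclobutenone to a vinylketene.

One swap separates the two drawings: the phenoxy member has a phenoxy group on C6, and the trifluoromethyl member has a trifluoromethyl group there. Left-hand side of each: a single neutral molecule built on a four-membered carbon ring. Going round that ring: C1 is the carbonyl carbon, C5 bears a hydrogen, C7 bears a phenyl group, and C6 bears the varied group and closes back onto C1. Right-hand side of each: a single neutral molecule with the same atoms, now an open chain with a ketene unit at one end.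

The bond changes are shared by both members. C1-C6 breaks, and that opens the ring. C1-C5 rises to a double bond, so on the right C1 has double bonds to its oxygen and to C5. C7-C6 rises to a double bond. C5-C7 drops to a single bond. No bond appears between atoms that were unbonded on the left.

The varied group sits directly on C6 on both sides, so it is on an atom whose bonds change. The phenoxy member attaches it through the oxygen, the trifluoromethyl member through the carbon that carries the three fluorines. On the left, C6 is one end of the breaking bond C1-C6. On the right, C6 is the chain end opposite the ketene unit, double-bonded to C7.

The structures of reactants and products were optimised once, at B3LYP-D3(BJ)/def2-SVP, and their harmonic frequencies come from that level too; lower means further towards the negative; at 1.0 kcal/mol or less apart, two reaction energies are too close to call; the reaction energies compared come from the single level B3LYP-D3(BJ)/def2-SVP, for the gas phase; one definition serves both members: right-hand side less left-hand side, taken between the reactant and the product, each at its lowest located minimum; a molecule's zero-point-corrected energy takes in, beside the electronic energy, the energy that its harmonic vibrations keep at absolute zero.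

In electronic energy the phenoxy member shows a reaction energy of 0.9 kcal/mol, the trifluoromethyl member one of 4.1 kcal/mol: the phenoxy member is lower in reaction energy by 3.2 kcal/mol.

The phenoxy member's reaction energy in the zero-point-corrected energy amounts to -0.4 kcal/mol, the trifluoromethyl member's to 2.9 kcal/mol; the difference comes to 3.3 kcal/mol, and the lower value belongs to the phenoxy member.

The difference, the trifluoromethyl member's reaction energy less the phenoxy member's, is what a formal exchange would cost or give: the trifluoromethyl member's reaction forwards together with the phenoxy member's backwards.

The phenoxy member's reaction energy shifts by -1.3 kcal/mol between electronic energy and the zero-point-corrected energy; the trifluoromethyl member's shifts by -1.2 kcal/mol; the difference was +3.2 kcal/mol and becomes +3.3 kcal/mol: a change of 0.1 kcal/mol.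

For 275 pairs from 256 reactions of the class, signs aside, the median is 1.1 kcal/mol for a reaction energy's shift and 0.2 kcal/mol for a difference's change, and 0.4 kcal/mol bounds the change in eight pairs out of ten; of 198 pairs with a lower member in electronic energy, that member is still the lower in the zero-point-corrected energy in 193, the other one in none, and the call is too close in 5; this pair was itself counted.

For one more pair from the class, take the difference in the zero-point-corrected energy to be its value in electronic energy: within 0.4 kcal/mol of that value eight times out of ten; the ranking is kept in 193 of 198 ranked pairs; one reaction energy alone shifts by 1.1 kcal/mol in the median, at least double the 0.2 kcal/mol of a difference; the accuracy of the harmonic treatment is not what these counts test.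

Carried over unchanged, this pair's difference would be off by 0.1 kcal/mol, within the 0.4 kcal/mol allowed; the phenoxy member stays the lower member, in electronic energy and in the zero-point-corrected energy.

How often such an estimate holds was counted on some computed cases of the class; for further cases it may hold less often.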